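Bonds to track in `O=[c:4]1[o:5][c:3](-c2ccc(C3CCCC3)cc2)[n:9][s:7]1>>O=[C:4]=[O:5].c1cc([C:3]#[N+:9][S-:7])ccc1C1CCCC1`: C3-O5 and S7-C4, both gone on the product side. As drawn, from left to right, this step is a loss of carbon dioxide from a 1,3,4-oxathiazol-2-one to a nitrile sulfide. Left side: one molecule, `O=[c:4]1[o:5][c:3](-c2ccc(C3CCCC3)cc2)[n:9][s:7]1`, built around a five-membered ring. Its connections are C4 to O5, O5 to C3, C3 to N9, N9 to S7, and S7 back to C4. C4 also carries an exocyclic oxygen through a double bond, which makes it a carbonyl carbon flanked by the ring oxygen and the ring sulfur. C3 bears a phenyl ring, and that phenyl ring has a cyclopentyl group para to C3. N9 and S7 carry no substituent, each bonded to its two ring neighbours alone. Cutting C3-O5 and S7-C4 divides the ring atoms into two sets: C4 and O5 in one, C3, N9 and S7 in the other. Right side: two separate molecules. One is carbon dioxide, `O=[C:4]=[O:5]`, with C4 between its exocyclic oxygen and O5; C4-O5 rises to a double bond. The other is the nitrile sulfide `c1cc([C:3]#[N+:9][S-:7])ccc1C1CCCC1`, an open chain running from the phenyl ring through C3 and N9 to S7. C3 is triply bonded to N9, and N9 is singly bonded to S7. N9 has a formal plus charge and S7 a formal minus charge. No new bond joins atoms that were unbonded on the left. A reaction energy is the difference between the separate, relaxed molecules of the two sides; electronic energies in the gas phase are used throughout; the geometries come from B3LYP-D3(BJ)/def2-SVP and stay the same at both levels. At B3LYP/def2-SVP this step's reaction energy is 9.6 kcal/mol; at B3LYP-D3(BJ)/def2-SVP it is 14.5 kcal/mol: the reaction energy shifts by +4.9 kcal/mol. In this class, with 261 steps counted, the same change of level shifts the reaction energy by +4.8 kcal/mol in the median, by +4.5 kcal/mol to +5.3 kcal/mol in eight of ten; among those counted, this step lies inside that span. For a further step in this class, the reaction energy at B3LYP-D3(BJ)/def2-SVP is estimated as the one at B3LYP/def2-SVP plus 4.8 kcal/mol, give or take 0.5 kcal/mol, as far as that span reaches from the median; that margin is on the change of level alone. This step by the rule: 9.6 kcal/mol plus 4.8 kcal/mol comes to 14.4 kcal/mol; at B3LYP-D3(BJ)/def2-SVP the calculation gives 14.5 kcal/mol; the difference, 0.1 kcal/mol, is inside the margin.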